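Which bonds have to be made and broken in `C[C:3](=O)[O:8]/[CH:4]=[CH:1]\[CH:5]=[N:6]\C1CC1>>C[C:3](=O)[N:6](C1CC1)/[CH:5]=[CH:1]\[CH:4]=[O:8]`?

N6-C3 has to form and O8-C3 has to break. As drawn, from left to right, this step is a 1,5-shift of an acyl group from oxygen to nitrogen. On the left stands an ester of acetic acid: C3 carries a methyl group and a carbonyl oxygen, and O8 links it to a carbon chain of C4, C1 and C5. That chain has a double bond between C4 and C1 and a single bond from C1 to C5, and it ends in an imine, with C5 doubly bonded to N6. N6 carries a cyclopropyl group. C4, C1 and C5 each carry one hydrogen. On the right stands an amide with an aldehyde at the end of its chain: N6 has three carbon neighbours, namely C3, C5 and the ring carbon of the cyclopropyl group, and O8 is the aldehyde oxygen on C4, bonded to no other atom. In the drawing, C5-C1 rises to a double bond and C4-O8 rises to a double bond, while N6-C5 drops to a single bond and C1-C4 drops to a single bond.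

The comparison is of electronic energies in the gas phase; the two levels differ in how the energy is computed, not in the structures: the geometries are those of B3LYP-D3(BJ)/def2-SVP; each reaction energy is taken between the reactant and the product, each at its lowest located minimum. From B3LYP-D3(BJ)/def2-SVP to ωB97M-V/def2-TZVP this step's reaction energy goes from -3.3 kcal/mol to -2.7 kcal/mol; that is a shift of +0.6 kcal/mol. Within the class, over 156 counted steps, the median shift is +2.6 kcal/mol, with eight of ten between +0.7 kcal/mol and +3.4 kcal/mol; this step is among those counted and lies under that span. On a further step of the class, the reaction energy at ωB97M-V/def2-TZVP is estimated as the one at B3LYP-D3(BJ)/def2-SVP plus 2.6 kcal/mol, give or take 1.9 kcal/mol (how far that span reaches from its median); that margin is on the change of level alone. This step by the rule: -3.3 kcal/mol plus 2.6 kcal/mol comes to -0.7 kcal/mol, against -2.7 kcal/mol at ωB97M-V/def2-TZVP, a gap of 2.0 kcal/mol, outside the margin.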